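Student: What happens, bond by bond, when the ketene `O=C=CBr` meets the aldehyde `CC(C)OCC=O`?

Tutor: Let us start with what the drawings give us. In `O=[C:4]=[CH:3]Br` the carbon C4 sits between the ketene oxygen and C3, and C3 carries the bromine and one hydrogen. In `CC(C)OC[CH:9]=[O:2]` the aldehyde carbon C9 is double-bonded to O2 and carries a hydrogen and a methylene group. That methylene group leads through an ether oxygen to an isopropyl group. The bromine therefore stands directly on a reacting carbon, and the ether oxygen stands one carbon away from C9.

Now look at the other end of the reaction. The product `CC(C)OC[C@H:9]1[O:2][C:4](=O)[C@H:3]1Br` holds a four-membered ring of three carbons and one oxygen. Walking around it, C9 is bonded to C3, C3 to C4, C4 to O2, and O2 back to C9. Two bonds form, C3-C9 and C4-O2. C3-C4 drops to a single bond, and C9-O2 drops to a single bond.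

That leaves two things open. Where along the path does the transition state lie? And do C3-C9 and C4-O2 change together or one after the other?

We need two conventions for the numbers. Here, barriers are counted from the complex of the two partners; unless something else is named they are given in electronic energy, in the gas phase, at B3LYP-D3(BJ)/def2-SVP. Also, bond orders are Wiberg bond orders in the IAO basis.

Keep your eye on the two pairs of atoms that are to be joined, C4 with O2 and C3 with C9. At 26% of the stretch of the path in which the bonds change the electronic energy at B3LYP-D3(BJ)/def2-SVP in the gas phase is 19.7 kcal/mol above the complex of the two partners, with C3-C9 at 2.71 Å (bond order 0.08), C4-O2 at 1.82 Å (0.35).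

Next we go on to the top of the climb, which answers the question of its position. The transition state comes at 44% of the stretch of the path in which the bonds change, and judged by how far the bond changes have come, the transition state is central. The computed saddle point carries a 23.3 kcal/mol barrier in electronic energy above the complex of the two partners at B3LYP-D3(BJ)/def2-SVP in the gas phase. Beside that figure stands a 26.6 kcal/mol barrier in electronic energy above the complex of the two partners at ωB97M-V/def2-TZVP//B3LYP-D3(BJ)/def2-SVP in the gas phase.

Does the path pause anywhere between its two ends? Along the path the bonds change in one stage.

That brings us to your question about the individual bonds, and to the two new ones in particular. Along the path C3-C9 lags behind C4-O2. Take each of them in turn and find its midpoint of change. C4-O2 reaches half of its change at 37% of the stretch of the path in which the bonds change, and C3-C9 reaches half of its change at 59% of that stretch.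

Finally, go to the product end of the stretch and read the same two distances once more, now within the closing ring. At 97% of the stretch of the path in which the bonds change the electronic energy at B3LYP-D3(BJ)/def2-SVP in the gas phase is 10.0 kcal/mol below the complex of the two partners, with C3-C9 at 1.69 Å (bond order 0.92), C4-O2 at 1.38 Å (0.98).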